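`CO/[C:4](=[N:1]\C)[N-:8][N+:2]#[C:3]c1cccc(C#N)c1`

Let us put the bonds on the board. C3-N1 is the one new bond we have to make, and no bond has to break outright. Around it the drawn bonds change: C4-N1 drops to a single bond, N8-C4 rises to a double bond, and C3-N2, drawn triple in the open chain, gives up that triple bond in the ring. Here is the step as we draw it: `CO/[C:4](=[N:1]\C)[N-:8][N+:2]#[C:3]c1cccc(C#N)c1>>CO[c:4]1[n:1](C)[c:3](-c2cccc(C#N)c2)[n:2][n:8]1`.

As drawn, from left to right, this step is a ring closure of an N-imidoyl nitrile imine to a 4H-1,2,4-triazole.

Let us read the left side with care. N1 carries a methyl group, C4 carries a methoxy group, and C3 carries a benzene ring with a cyano group. The chain N1, C4, N8, N2, C3 has five atoms, so joining its two ends closes a five-membered ring.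

We take the saddle point and the minima on both sides as optimised at B3LYP-D3(BJ)/def2-SVP, and every other level we use is a single point on those geometries. Two questions are open. How high is the saddle point on the way to C3-N1? And how far does that number differ from level to level?

A word on our convention: unless something else is named, an energy here is an electronic energy at B3LYP-D3(BJ)/def2-SVP in the gas phase and a barrier is counted from the reactant at its lowest located minimum. On these structures the calculation gives a barrier of 5.5 kcal/mol in electronic energy above the reactant at its lowest located minimum at B3LYP-D3(BJ)/def2-SVP in the gas phase. Next on the board we write a barrier of 5.8 kcal/mol in electronic energy above the reactant at its lowest located minimum at PBE0-D3(BJ)/def2-SVP//B3LYP-D3(BJ)/def2-SVP in the gas phase. Beside it goes a barrier of 5.5 kcal/mol in electronic energy above the reactant at its lowest located minimum at ωB97X-D/def2-SVP//B3LYP-D3(BJ)/def2-SVP in the gas phase.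

Now we turn to the other end of the path, the product with its closed ring. For this end the calculation finds a reaction energy that comes to -52.4 kcal/mol in electronic energy between the reactant and the product, each at its lowest located minimum at B3LYP-D3(BJ)/def2-SVP in the gas phase. The second entry is a reaction energy that comes to -58.0 kcal/mol in electronic energy between the reactant and the product, each at its lowest located minimum at PBE0-D3(BJ)/def2-SVP//B3LYP-D3(BJ)/def2-SVP in the gas phase. The third entry is a reaction energy that comes to -60.3 kcal/mol in electronic energy between the reactant and the product, each at its lowest located minimum at ωB97X-D/def2-SVP//B3LYP-D3(BJ)/def2-SVP in the gas phase.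

Back to the barriers, where we set each single point against the level of the geometry. With B3LYP-D3(BJ)/def2-SVP as the reference, PBE0-D3(BJ)/def2-SVP//B3LYP-D3(BJ)/def2-SVP moves the barrier, counted from the reactant at its lowest located minimum, by no more than 0.3 kcal/mol, in electronic energy in the gas phase: the two values count as about the same. The remaining level completes the row: from B3LYP-D3(BJ)/def2-SVP to ωB97X-D/def2-SVP//B3LYP-D3(BJ)/def2-SVP the barrier, counted from the reactant at its lowest located minimum, moves by 0.0 kcal/mol: the two values count as about the same; both barriers are in electronic energy in the gas phase.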